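Look at the molecule as it is drawn, `N#[C:6][C:7](=[O:8])[C:4](=O)ON`, and ask yourself what sits around C7. It is a ketone carbon, doubly bonded to O8. On one side it carries C6, the carbon of a cyano group. On the other side it carries C4, the carbonyl carbon of an ester-like group whose oxygen bears an amino group. C7 stands between two carbons, and both of them are themselves unsaturated.

Now look at the products, `[C-:7]#[O+:8]` and `N#[C:6][C:4](=O)ON`. What has to happen? C7 leaves with O8 as carbon monoxide. The bond C7-C4 breaks, the bond C7-C6 breaks, and the new bond C4-C6 forms, so the cyano carbon ends up directly on the ester carbon. What does that mean for the saddle point? C4, C6 and C7 form a three-membered ring there, with O8 attached outside it.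

You now have two questions. How high is the barrier for pushing carbon monoxide out in this way? And how does that number differ from one level to another, when the structures stay as they were optimised?

A word on conventions before any energy: what follows is electronic energy at B3LYP-D3(BJ)/def2-SVP in the gas phase wherever nothing else is named, with each barrier counted from the minimum at the reactant end of the path.

On the geometry's own level, the extrusion shows a 68.2 kcal/mol barrier in electronic energy above the minimum at the reactant end of the path at B3LYP-D3(BJ)/def2-SVP in the gas phase. Between the two ends of the path you find a 2.9 kcal/mol reaction energy in electronic energy between the minima at the two ends of the path at B3LYP-D3(BJ)/def2-SVP in the gas phase.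

Take the next level, as a single point. It yields a 65.4 kcal/mol barrier in electronic energy above the minimum at the reactant end of the path at M06-2X/def2-TZVP//B3LYP-D3(BJ)/def2-SVP in the gas phase. Which way is the shift? Set against B3LYP-D3(BJ)/def2-SVP, M06-2X/def2-TZVP//B3LYP-D3(BJ)/def2-SVP lowers the barrier, counted from the minimum at the reactant end of the path, by 2.8 kcal/mol, both in electronic energy in the gas phase. For the reaction itself this level returns a -2.8 kcal/mol reaction energy in electronic energy between the minima at the two ends of the path at M06-2X/def2-TZVP//B3LYP-D3(BJ)/def2-SVP in the gas phase.

Then the third level. Here the calculation has a 65.1 kcal/mol barrier in electronic energy above the minimum at the reactant end of the path at ωB97M-V/def2-TZVP//B3LYP-D3(BJ)/def2-SVP in the gas phase, beside a -3.9 kcal/mol reaction energy in electronic energy between the minima at the two ends of the path at ωB97M-V/def2-TZVP//B3LYP-D3(BJ)/def2-SVP in the gas phase. As for the shift, set against B3LYP-D3(BJ)/def2-SVP, ωB97M-V/def2-TZVP//B3LYP-D3(BJ)/def2-SVP lowers the barrier, counted from the minimum at the reactant end of the path, by 3.2 kcal/mol, both in electronic energy in the gas phase.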